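Let us put the step on the board: `C(C)(=C)[C@H]1C[C@@H]2[C@](CC1)(O2)[CH:6]=[O:1].[CH:4](=[CH:11]/C)/[N:10]1[C@@H](CCC1)[C:8]([OH:5])=O>>[O-:5][C:8]([C@@H]1CCC/[N+:10]1=[CH:4]\[C@@H:11]([C@H:6]([C@@]12[C@@H](C[C@@H](CC1)C(=C)C)O2)[OH:1])C)=O`.

C6 is the aldehyde carbon of the substrate: it carries O1 and a hydrogen, and its remaining neighbour is a carbon of the epoxide ring. In the propanal proline enamine, C11 bears a methyl group and a double bond to C4, and C4 sits on N10, the ring nitrogen of proline. The ring carbon next to N10 carries the acid group: C8, with O5 bonded to it and H5 on O5. Comparing the two sides, C6-C11 is a new bond, O1-H5 forms and H5-O5 breaks. C4-C11 becomes a single bond, N10-C4 turns into a double bond, and C6-O1 falls to a single bond. In the product N10 carries a positive formal charge and O5 a negative one.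

As drawn, the step is an addition of a proline enamine to an aldehyde.

How high is the saddle point between these two sides? And once we quote a barrier, which kind of energy and which zero does the number belong to?

Let us fix our terms: barriers start from the separated molecules, in gas-phase electronic energy, where nothing else is named. A neural network potential named OrbMol v2 provided both geometries and energies. The calculation finds a 5.4 kcal/mol barrier above the separate molecules, in electronic energy. The path started from a single initial conformer.

Now we keep the saddle point and change the kind of energy. The treatment of low modes after Grimme gives each vibration an entropy between that of a harmonic oscillator and that of a free rotor, the softer the vibration the closer to the rotor, while zero-point energy and enthalpy stay harmonic. On the scale of free energy (1 atm, 298 K, low modes treated after Grimme), the barrier counted from the separate molecules stands 16.3 kcal/mol above its value in electronic energy. The entry on our board is a 21.7 kcal/mol barrier above the isolated molecules, in free energy.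

Next, the zero. From where do we count for two partners: from the separate molecules, or from the two bound to each other? The electronic barrier is 8.8 kcal/mol higher from the complex of the two partners than from the separated molecules. Our board now carries a 14.2 kcal/mol barrier above the complex of both partners, in electronic energy. Beside it stands a 15.9 kcal/mol barrier above the complex of the two partners, in free energy.

Where does the step lead? The calculation reports a 0.9 kcal/mol reaction energy between the minima at either end (counted from the reactants' complex, not from the separate molecules), in electronic energy. The potential aims to copy ωB97M-V in def2-TZVPD. The energy of the saddle point was lowered by three tenths of a kcal/mol, to match DFT on related steps.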